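Which bonds have to be made and broken in `CCO[C:1](=O)[CH-:2][N+:9](C)(C)[CH2:7][CH:5]=[CH2:4]>>CCO[C:1](=O)[C@H:2]([CH2:4][CH:5]=[CH2:7])[N:9](C)C`: is it simply C4-C2 and C7-N9?

The step drawn here, read from left to right, is a [2,3]-sigmatropic rearrangement of an allylic sulfonium or ammonium ylide.

Start with the two bonds you named. C4-C2 forms and C7-N9 breaks, and these are the two bonds drawn as new or lost. Two further bonds change their drawn order: C5-C7 rises to a double bond, and C4-C5 drops to a single bond.

Now look at what sits at the reacting atoms on the left. C2 carries one hydrogen and a formal negative charge, and it is bonded to N9 and to C1, the carbonyl carbon of the ethyl ester. C1 bears the doubly bonded oxygen and the ethoxy oxygen. N9 carries the formal positive charge and four carbon substituents: two methyl groups, C2 and C7. C7 is a methylene joined to C5, which bears one hydrogen, and C5 is joined by a double bond to C4, the terminal methylene. Read along the bonds, C2, N9, C7, C5 and C4 make an open chain, and its two ends, C2 and C4, are the atoms of the new bond. The ester group and the two methyl groups are drawn the same on both sides, and every hydrogen stays on its carbon as drawn. Both sides hold the same atoms, so one molecule is rearranged here.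

The product has no formal charges. N9 is now a neutral tertiary amine nitrogen bearing the two methyl groups and C2. C2 is a stereocentre, drawn with one configuration, and bears hydrogen, C1, N9 and the new substituent C4. C4 is a methylene between C2 and C5, and C7 is the methylene end of the new terminal alkene.

Counted from the reactant at its lowest located minimum; in this class one molecule passes through the saddle point; all at B3LYP-D3(BJ)/def2-SVP in the gas phase, the geometries and harmonic frequencies too. Added here is the change in zero-point energy, the energy that a molecule's vibrations keep even at absolute zero. In electronic energy 8.6 kcal/mol, with zero-point energy 7.5 kcal/mol: this reaction's correction comes to -1.1 kcal/mol. Over 31 counted reactions of the class: a median of -0.8 kcal/mol, -1.2 kcal/mol to -0.5 kcal/mol for four in five. For a further reaction of the class: its electronic barrier less 0.8 kcal/mol, margin 0.4 kcal/mol: enough in at least four of five counted reactions. For this reaction the median correction gives 7.8 kcal/mol, the computed barrier 7.5 kcal/mol: a gap of 0.3 kcal/mol, inside the margin.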